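The two reactants are `O=[C:5]=[CH2:7]` and `CCO[CH:6]=[CH2:4]`. In the first, C5 stands in the middle of a cumulated chain, doubly bonded to an oxygen on one side and to the methylene carbon C7 on the other. In the second, C6 bears the ethoxy group and is doubly bonded to the unsubstituted methylene carbon C4. The product `CCO[C@@H:6]1[CH2:7][C:5](=O)[CH2:4]1` is a four-membered ring with a keto group and an ethoxy group on it.

Which bonds must change? C5-C4 forms and C7-C6 forms. C7-C5 drops to a single bond, and C4-C6 drops to a single bond.

What would one expect from the structures alone? The forecaster reasoned that C5 is the electrophilic carbon of its molecule and that C7 is its nucleophilic end. It reasoned that the ethoxy oxygen pushes electron density onto C4, so that C6 could carry positive charge. The forecaster concluded that C5-C4 should come before C7-C6. It thought that C7 and C6 start far apart, so the path should look like two stages with the ring closure as the second. The forecaster argued that the vinyl ether is strongly nucleophilic and its partner unhindered, so the barrier should be small and the transition state should be early.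

Two conventions are needed to follow the path. For the energies, barriers are counted from the complex of the two partners; unless something else is named they are given in electronic energy, in the gas phase, at B3LYP-D3(BJ)/def2-SVP. For the bonds, bond orders are Wiberg bond orders in the IAO basis and charges are IAO charges.

Where does the top of the path lie, and how do the two new bonds stand there? In the calculation, 43% into the stretch of the path in which the bonds change, the electronic energy at B3LYP-D3(BJ)/def2-SVP in the gas phase stands at 19.6 kcal/mol above the complex of the two partners; C7-C6 is 2.63 Å long (bond order 0.23), C5-C4 is 1.71 Å long (0.67). This point is the transition state itself.

How high is the climb? The path's own level gives a barrier in electronic energy above the complex of the two partners at B3LYP-D3(BJ)/def2-SVP in the gas phase that comes to 19.6 kcal/mol. A single-point energy on the same geometries yields a barrier in electronic energy above the complex of the two partners at ωB97M-V/def2-TZVP//B3LYP-D3(BJ)/def2-SVP in the gas phase that comes to 23.5 kcal/mol. On the height: the blind forecast of 12.0 kcal/mol for the barrier in electronic energy above the complex of the two partners at B3LYP-D3(BJ)/def2-SVP in the gas phase was 7.6 kcal/mol too low.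

What of the location of the saddle point? The blind forecast that the transition state would be early does not hold: judged by how far the bond changes have come, the transition state is central.

Beyond the top, the thing to look at is the pair C7 and C6, the ends of the chain that has still to become a ring. On the product side, 75% into the stretch of the path in which the bonds change, the electronic energy at B3LYP-D3(BJ)/def2-SVP in the gas phase stands at 11.4 kcal/mol above the complex of the two partners; C7-C6 is 2.15 Å long (bond order 0.62), C5-C4 is 1.55 Å long (0.90).

Do the two bonds change one after the other? As for the sequence, the blind forecast that C5-C4 would change before C7-C6 along the path holds: along the path C5-C4 changes before C7-C6.

The remaining question is whether the path has separate parts. The forecast that the path would run in two stages does not hold: the path runs in one stage.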